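Formyl member: `C[C:1]#[N+:6][S-:2].C[C:9](C)=[CH:4]C=O>>C[C:1]1=[N:6][S:2][C:9](C)(C)[C@H:4]1C=O`

Cyanomethyl member: `C[C:1]#[N+:6][S-:2].C[C:9](C)=[CH:4]CC#N>>C[C:1]1=[N:6][S:2][C:9](C)(C)[C@@H:4]1CC#N`

One class holds both reactions shown: taken from left to right as drawn, either one is a 1,3-dipolar cycloaddition of a nitrile sulfide to an alkene.

The single change between the two structures is the group on C4: the formyl member carries a formyl group there, and the cyanomethyl member carries a cyanomethyl group, a methylene joined to a cyano group. The left-hand side of each reaction holds two molecules. One is the same nitrile sulfide in both members, with a methyl group on C1, a formal plus charge on N6 and a formal minus charge on S2. The other is the alkene, with its double bond C4-C9, two methyl groups on C9, and a hydrogen and the varied group on C4. The right-hand side holds one molecule, a five-membered ring of C1, N6, S2, C9 and C4. Two new bonds appear in both members: C1-C4 forms and S2-C9 forms. C4-C9 drops to a single bond, and C1-N6, drawn triple on the left-hand side, is drawn double on the right-hand side. The formal charges on N6 and S2 are gone, and no pair of bonded atoms comes apart. The varied group sits directly on C4, an atom whose bonds change, on both sides of each reaction; on the right-hand side, C4 is a ring atom bonded to C1 and C9.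

Either member's reaction energy is a difference between the separate, relaxed molecules of the two sides: right-hand side less left-hand side; reactants and products keep their gas-phase structures, and the solvent model is applied to these in a single-point calculation; the four reaction energies are electronic energies, computed at B3LYP-D3(BJ)/def2-SVP; which member has the lower, that is the more negative, reaction energy is said only for differences above 1.0 kcal/mol.

For the reaction energy in the gas phase the calculation returns -36.0 kcal/mol for the formyl member and -42.1 kcal/mol for the cyanomethyl member: the cyanomethyl member is lower in reaction energy by 6.1 kcal/mol.

Taken in a conductor-like polarizable continuum model of acetonitrile, the reaction energy is -31.9 kcal/mol in the formyl member's case and -38.6 kcal/mol in the cyanomethyl member's; the difference comes to 6.7 kcal/mol, and the lower value belongs to the cyanomethyl member.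

The cyanomethyl member's reaction energy less the formyl member's equals the energy of an exchange on paper, in which the cyanomethyl member's reaction runs forwards and the formyl member's backwards.

From the gas phase to the conductor-like model of acetonitrile, +4.1 kcal/mol is the shift of the formyl member's reaction energy and +3.5 kcal/mol that of the cyanomethyl member's; the difference between the two changes by 0.6 kcal/mol, from -6.1 kcal/mol to -6.7 kcal/mol.

Within the class (1,131 counted pairs from 621 reactions), this change of medium shifts a reaction energy by 2.7 kcal/mol and the difference within a pair by 0.8 kcal/mol, median sizes; in eight pairs out of ten the difference changes by at most 1.6 kcal/mol; for the 879 pairs that can be ranked in the gas phase, the ranking in the conductor-like model of acetonitrile is the same in 811, reversed in 2 and too close to call in 66; this pair was itself counted.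

For a pair of the class that was not counted, take the difference in the conductor-like model of acetonitrile to be its value in the gas phase: within 1.6 kcal/mol of that value eight times out of ten; in 811 of the 879 ranked pairs the lower member stays the same; one reaction energy alone shifts by 2.7 kcal/mol in the median, at least double the 0.8 kcal/mol of a difference; the accuracy of the continuum model is not what these counts test.

For this pair the rule is off by 0.6 kcal/mol, a miss within the 1.6 kcal/mol that covers eight pairs in ten; the ranking is the same both times: the cyanomethyl member lies lower in the gas phase and in the conductor-like model of acetonitrile.

How often such an estimate holds was counted on some computed cases of the class; for further cases it may hold less often.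

On the same geometries the more reliable ωB97M-V/def2-TZVP gives gas-phase reaction energies of -45.4 kcal/mol for the formyl member and -48.9 kcal/mol for the cyanomethyl member.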